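Two bonds have to be made in `[CH:4]#[N+:3][S-:1].C/[CH:9]=[N:5]/c1ccc(F)cc1>>C[C@@H:9]1[CH:4]=[N:3][S:1][N:5]1c1ccc(F)cc1`: C4-C9 and S1-N5. No bond is drawn as breaking outright. C9-N5 drops to a single bond. C4-N3 is drawn triple on the left and double on the right.

The left side holds two molecules. In one, C4 carries a hydrogen and is triply bonded to N3, which has a formal positive charge; N3 is bonded to S1, which has a formal negative charge. In the other, C9 carries a methyl group and a hydrogen and is doubly bonded to N5, and N5 bears a para-fluorophenyl ring. The molecule on the right holds a five-membered ring. Its atoms run C9, C4, N3, S1, N5 and back to C9. The step drawn here, read from left to right, is a 1,3-dipolar cycloaddition of a nitrile sulfide to an imine. This way round is one of two ways in which these two partners could add; calculation alone does not settle which way such partners take in an experiment.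

The structures leave two things open: the place of the transition state, and the order in which the new bonds change. Answering them takes energies and bond orders. Unless something else is named, barriers are counted from the complex of the two partners and given in electronic energy, in the gas phase, at B3LYP-D3(BJ)/def2-SVP. The charges are IAO charges and the bond orders are of Wiberg's kind, in the IAO basis.

Where does the transition state lie? The transition state is reached at 29% of the stretch of the path in which the bonds change. The calculation finds a barrier of 17.5 kcal/mol above the complex of the two partners, in electronic energy at B3LYP-D3(BJ)/def2-SVP in the gas phase for the climb to it. Beside it stands a barrier of 23.6 kcal/mol above the complex of the two partners, in electronic energy at ωB97M-V/def2-TZVP//B3LYP-D3(BJ)/def2-SVP in the gas phase.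

Is this transition state early or late? Early or late is judged here by the bond orders: on average the two forming bonds have come 32% of their way at the transition state (early under 40%, late over 60%), which makes it early; the place on the way, in per cent of the stretch, is a second measure.

C4 and S1 are the two ends of the three-atom chain, and C9 and N5 are the two atoms of the imine double bond. Each end of the chain finds its partner in that double bond, which leaves two bonds to compare. Do C4-C9 and S1-N5 change together, or one after the other? Along the path C4-C9 changes before S1-N5. In the calculation, C4-C9 reaches half of its change at 33% of the stretch of the path in which the bonds change, and S1-N5 reaches half of its change at 54% of that stretch. The path runs in one stage.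

The next place to look at is the pair C4-C9 and S1-N5. Once 49% of the stretch of the path in which the bonds change lies behind, the electronic energy at B3LYP-D3(BJ)/def2-SVP in the gas phase has come to 7.6 kcal/mol above the complex of the two partners; C4-C9 measures 1.63 Å (bond order 0.85), S1-N5 measures 2.67 Å (0.44).

S1 and N5 remain the atoms to watch at the next point. Once 99% of that stretch lies behind, the energy has come to -14.0 kcal/mol; C4-C9 measures 1.53 Å (bond order 0.97), S1-N5 measures 1.94 Å (0.83).

The path goes on beyond the point at 99% of that stretch: the energy there is still 5.5 kcal/mol above the minimum at the product end of the path. The calculation gives a -19.5 kcal/mol reaction energy between the minima at the two ends of the path, in electronic energy at B3LYP-D3(BJ)/def2-SVP in the gas phase. On the same geometries the more reliable ωB97M-V/def2-TZVP gives this step a reaction energy of -28.4 kcal/mol.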